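The azide `C=C[N:1]=[N+:3]=[N-:9]` carries a vinyl group on N1, next to the central N3 and the terminal N9. The alkene `CC(C)O[CH:4]=[C:2](C)C` bears an isopropoxy group on C4 and two methyl groups on C2. The two molecules combine as drawn: `C=C[N:1]=[N+:3]=[N-:9].CC(C)O[CH:4]=[C:2](C)C>>C=C[N:1]1[N:3]=[N:9][C:2](C)(C)[C@H:4]1OC(C)C`. The step drawn here, read from left to right, is a 1,3-dipolar cycloaddition of an azide to an alkene. In the product, two new bonds, N1-C4 and N9-C2, close a ring of five atoms, and C4-C2 drops to a single bond, as does N1-N3.

From these structures one would expect the isopropoxy group on C4 to push electron density onto C2. The forecaster reasoned that the oxygen on C4 should lower the barrier relative to a plain alkene. The vinyl group on N1 should help as well by conjugation. Against this, the two methyl groups on C2 were expected to push the barrier back up. The barrier would then lie somewhat under that of a plain alkene. For the whole step, the forecaster reasoned that turning two pi bonds into two sigma bonds should release energy. The forecaster argued that the new ring with its nitrogen-nitrogen double bond should be stable. The two methyl groups and the lost conjugation of the oxygen were expected to trim that release.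

Energies now enter the argument under one convention: energies are given in electronic energy at ωB97M-V/def2-TZVP//B3LYP-D3(BJ)/def2-SVP in the gas phase and a barrier is counted from the separated molecules, unless something else is named. For the saddle point the calculation gives an 18.4 kcal/mol barrier in electronic energy above the separated molecules at ωB97M-V/def2-TZVP//B3LYP-D3(BJ)/def2-SVP in the gas phase. The blind forecast of 19.0 kcal/mol for the barrier in electronic energy above the separated molecules at ωB97M-V/def2-TZVP//B3LYP-D3(BJ)/def2-SVP in the gas phase lies 0.6 kcal/mol over the calculated value and counts as a hit.

From where is this barrier counted? The separated molecules are one starting point. The minimum at the reactant end of the path, the complex of the two partners, is another. From that second zero comes a 23.2 kcal/mol barrier in electronic energy above the complex of the two partners at ωB97M-V/def2-TZVP//B3LYP-D3(BJ)/def2-SVP in the gas phase. Counted from the complex of the two partners the barrier in electronic energy at B3LYP-D3(BJ)/def2-SVP in the gas phase is 6.0 kcal/mol higher than counted from the separated molecules. One caution: in a basis of this size each partner borrows the other's basis functions once the two are close, which lowers the complex and the transition state by a few kcal/mol against the separated molecules (basis-set superposition).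

The next variable is the method behind the energies. Keeping the structures of the saddle point and of the minima on both sides as B3LYP-D3(BJ)/def2-SVP gave them, the barrier in electronic energy above the separated molecules in the gas phase is 11.3 kcal/mol at B3LYP-D3(BJ)/def2-SVP, 10.0 kcal/mol at B3LYP-D3(BJ)/6-31G(d), 21.4 kcal/mol at M06-2X/def2-TZVP and 18.4 kcal/mol at ωB97M-V/def2-TZVP. Two of these values can be set against the first. Set against B3LYP-D3(BJ)/def2-SVP, B3LYP-D3(BJ)/6-31G(d)//B3LYP-D3(BJ)/def2-SVP lowers the barrier, counted from the separated molecules, by 1.3 kcal/mol; both barriers are in electronic energy in the gas phase. Set against B3LYP-D3(BJ)/def2-SVP, M06-2X/def2-TZVP//B3LYP-D3(BJ)/def2-SVP raises the barrier, counted from the separated molecules, by 10.1 kcal/mol; both barriers are in electronic energy in the gas phase.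

Two continuum treatments of each of two solvents complete the comparison. Going from the gas phase to a conductor-like polarizable continuum model of acetonitrile at B3LYP-D3(BJ)/def2-SVP, in electronic energy, moves the barrier, counted from the separated molecules, by 0.1 kcal/mol: the two values count as about the same, and going from the gas phase to the SMD (solvation model based on density) continuum model of acetonitrile at B3LYP-D3(BJ)/def2-SVP, in electronic energy, lowers the barrier, counted from the separated molecules, by 1.7 kcal/mol. The second solvent comes next. Going from the gas phase to a conductor-like polarizable continuum model of toluene at B3LYP-D3(BJ)/def2-SVP, in electronic energy, moves the barrier, counted from the separated molecules, by 0.2 kcal/mol: the two values count as about the same, and going from the gas phase to the SMD (solvation model based on density) continuum model of toluene at B3LYP-D3(BJ)/def2-SVP, in electronic energy, lowers the barrier, counted from the separated molecules, by 1.1 kcal/mol.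

The path then leads to the product. Reactants and product, taken apart, show a -35.0 kcal/mol reaction energy in electronic energy between the separate, relaxed molecules of the two sides at ωB97M-V/def2-TZVP//B3LYP-D3(BJ)/def2-SVP in the gas phase. The blind forecast of -27.0 kcal/mol for the reaction energy in electronic energy between the separate, relaxed molecules of the two sides at ωB97M-V/def2-TZVP//B3LYP-D3(BJ)/def2-SVP in the gas phase lies 8.0 kcal/mol over the calculated value. The two ends of the path show a -28.4 kcal/mol reaction energy in electronic energy between the minima at the two ends of the path at ωB97M-V/def2-TZVP//B3LYP-D3(BJ)/def2-SVP in the gas phase. The same two minima carry a -22.9 kcal/mol reaction energy in electronic energy between the minima at the two ends of the path at B3LYP-D3(BJ)/def2-SVP in the gas phase.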